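Which atoms of these two ketenes join, and what does each reacting atom carry?

Look at the groups around the two ketene units in `CCC=[C:6]=[O:7].C[C:8](F)=[C:2]=O>>CC/C=[C:6]1/[O:7][C:2](=O)[C@:8]1(C)F`. The step drawn here, read from left to right, is a [2+2] cycloaddition of two ketenes to a 4-alkylidene beta-lactone (the diketene type).

The left-hand molecule, `CCC=[C:6]=[O:7]`, is a ketene with an ethyl group. Its central carbon, C6, is doubly bonded to O7. On its other side, C6 is doubly bonded to a carbon that bears one hydrogen and the ethyl group, and the ethyl group therefore stands one carbon away from C6. The right-hand molecule, `C[C:8](F)=[C:2]=O`, is also a ketene. Its central carbon, C2, carries an unlabelled oxygen, and its terminal carbon, C8, bears a methyl group and a fluorine atom. C8 and C2 are joined by a double bond. Neither molecule holds a ring, and neither carries a formal charge.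

Now pair the atoms. C8 bonds to C6, and C8-C6 is a new bond. C2 bonds to O7, and C2-O7 is a new bond. Two bonds form, and none breaks. C8-C2 drops to a single bond, and C6-O7 drops to a single bond. The carbon-carbon double bond near the ethyl group and the carbonyl of the right-hand ketene stand on both sides of the arrow.

What is new in `CC/C=[C:6]1/[O:7][C:2](=O)[C@:8]1(C)F` is a four-membered ring of C6, O7, C2 and C8. C8 now bears the methyl group, the fluorine atom and bonds to C6 and C2, and it is drawn as a stereocentre with one configuration. C6 now bears O7, C8 and its exocyclic double bond, and C2 bears O7, C8 and the carbonyl oxygen.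

Electronic energies in the gas phase, barriers from the separated molecules; both levels on geometries from B3LYP-D3(BJ)/def2-SVP. At B3LYP-D3(BJ)/def2-SVP this step's barrier is 14.3 kcal/mol, at B3LYP-D3(BJ)/def2-TZVP 17.7 kcal/mol: a move by +3.4 kcal/mol. The 266 steps of its class computed alike show +2.5 kcal/mol in the median for that change, eight of ten between +1.2 kcal/mol and +3.4 kcal/mol: this step lies at the upper edge of that span. In eight of ten or more of these steps the class's median, added to the barrier at B3LYP-D3(BJ)/def2-SVP, gave the barrier at B3LYP-D3(BJ)/def2-TZVP to within 1.3 kcal/mol: on a next step of the class computed alike allow for that much. For this step the sum is 16.8 kcal/mol and the barrier at B3LYP-D3(BJ)/def2-TZVP 17.7 kcal/mol: 0.9 kcal/mol apart, within the allowance.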